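Start with the groups on the reacting atoms in `Br[C:9]#[N+:3][O-:4].CC(=O)N(C)[C:6](C)=[CH2:7]>>CC(=O)N(C)[C@:6]1(C)[C:9](Br)=[N:3][O:4][CH2:7]1`. On the left, C9 carries a bromine and is bonded to N3, and N3 is bonded to O4. In the other molecule, C6 carries a methyl group and an amide nitrogen, and that nitrogen bears a methyl group and an acetyl group of its own. C7 is a bare methylene end.

What happens to these atoms? Two bonds form, C9-C6 and O4-C7, while C6-C7 drops to a single bond and C9-N3 drops from a triple to a double bond. The product holds a five-membered ring, closed through C6, C9, N3, O4 and C7. As drawn, from left to right, this step is a 1,3-dipolar cycloaddition of a nitrile oxide to an alkene.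

How high should the barrier be? The forecaster reasoned that the bromine on C9 would make the dipole somewhat more electrophilic, and that this would help with the alkene partner. It reasoned that the quaternary C6 of the product would push the barrier upward. And what about the energy of the whole step? The forecaster pictured a pi bond of the alkene and a pi component of the dipole giving way to two new sigma bonds. It reasoned that the lost conjugation of the amide and the quaternary centre would trim the energy released slightly.

Now you need numbers, and a convention for them. The level is ωB97M-V/def2-TZVP//B3LYP-D3(BJ)/def2-SVP in the gas phase, the energies are given in electronic energy and a barrier is counted from the separated molecules, unless something else is named. For this saddle point, the calculation finds a 15.7 kcal/mol barrier at ωB97M-V/def2-TZVP//B3LYP-D3(BJ)/def2-SVP in the gas phase, in electronic energy, above the separated molecules. The blind forecast of 13.0 kcal/mol for the barrier in electronic energy above the separated molecules at ωB97M-V/def2-TZVP//B3LYP-D3(BJ)/def2-SVP in the gas phase turned out 2.7 kcal/mol too low.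

Where do you start counting? The two partners can also sit together as a complex, and that gives you a second zero. The same saddle point then carries a 21.7 kcal/mol barrier at ωB97M-V/def2-TZVP//B3LYP-D3(BJ)/def2-SVP in the gas phase, in electronic energy, above the complex of the two partners.

Now keep the geometries and change the level. With the saddle point and the minima on both sides kept as optimised at B3LYP-D3(BJ)/def2-SVP, the barrier in electronic energy above the separated molecules in the gas phase comes to 10.0 kcal/mol at B3LYP-D3(BJ)/def2-SVP, 12.7 kcal/mol at B3LYP-D3(BJ)/def2-TZVP, 13.6 kcal/mol at M06-2X/6-31G(d), 11.4 kcal/mol at PBE0-D3(BJ)/def2-SVP and 15.7 kcal/mol at ωB97M-V/def2-TZVP. Take the shifts one at a time. With B3LYP-D3(BJ)/def2-SVP as the reference, B3LYP-D3(BJ)/def2-TZVP//B3LYP-D3(BJ)/def2-SVP gives a barrier, counted from the separated molecules, that is 2.7 kcal/mol higher, in electronic energy in the gas phase. Then come the other two: with B3LYP-D3(BJ)/def2-SVP as the reference, M06-2X/6-31G(d)//B3LYP-D3(BJ)/def2-SVP gives a barrier, counted from the separated molecules, that is 3.6 kcal/mol higher, in electronic energy in the gas phase; with B3LYP-D3(BJ)/def2-SVP as the reference, PBE0-D3(BJ)/def2-SVP//B3LYP-D3(BJ)/def2-SVP gives a barrier, counted from the separated molecules, that is 1.4 kcal/mol higher, in electronic energy in the gas phase.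

Where does the step lead? The path ends with a reaction energy of -47.1 kcal/mol at ωB97M-V/def2-TZVP//B3LYP-D3(BJ)/def2-SVP in the gas phase, in electronic energy, between the minima at the two ends of the path. The same path also shows a reaction energy of -38.2 kcal/mol at B3LYP-D3(BJ)/def2-SVP in the gas phase, in electronic energy, between the minima at the two ends of the path. The two sides stand apart by a reaction energy of -53.1 kcal/mol at ωB97M-V/def2-TZVP//B3LYP-D3(BJ)/def2-SVP in the gas phase, in electronic energy, between the separate, relaxed molecules of the two sides. The blind forecast of -42.0 kcal/mol for the reaction energy in electronic energy between the separate, relaxed molecules of the two sides at ωB97M-V/def2-TZVP//B3LYP-D3(BJ)/def2-SVP in the gas phase turned out 11.1 kcal/mol too high.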